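I read the drawing first: `C[Si](C)(C)C[C:1]1=[CH:2][N:7](C)[C:4](=[O:9])[C:5]1=O>>C[Si](C)(C)C[C:1](/[CH:2]=[N:7]/C)=[C:5]=O.[C-:4]#[O+:9]`. A methyl group sits on N7. A trimethylsilylmethyl group sits on C1. C2 carries one hydrogen and is joined to both N7 and C1. C4 carries O9 and stands between N7 and C5. C5 carries an oxygen of its own and is joined to C1. The ring has five atoms.

Which bonds go? N7-C4 breaks. C4-C5 breaks. I commit to those two. C4 leaves with O9 as carbon monoxide. On the right side N7-C2 rises to a double bond, C5-C1 rises to a double bond, C4-O9 rises to a triple bond, and C1-C2 drops to a single bond. That settles the bookkeeping.

The step drawn here, read from left to right, is a loss of carbon monoxide from a pyrrole-2,3-dione to an imidoylketene.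

What would one expect from these structures? The forecaster reasoned that C4-C5 would be weak because two carbonyl carbons would repel each other across it. It reasoned that stretching C4-C5 would let C5 begin to relax toward a ketene carbon. It argued that the amide bond N7-C4 would resist cleavage and lag. The forecaster expected C4-C5 to lengthen before N7-C4. It concluded that the motion would run in two stages. The forecaster judged that breaking two sigma bonds to give a high-energy ketene would put the transition state late. It expected both bonds to be well stretched there. The forecaster thought the step would need strong heating, and it guessed its barrier from that.

Now I need the calculation. Energies are given in electronic energy at B3LYP-D3(BJ)/def2-SVP in the gas phase, unless something else is named, and a barrier is counted from the minimum at the reactant end of the path. By bond order is meant the Wiberg bond order in the IAO basis, by charge the IAO charge.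

I begin on the reactant side with N7-C4 and C4-C5. 1% into the stretch of the path in which the bonds change, the electronic energy at B3LYP-D3(BJ)/def2-SVP in the gas phase stands at 9.0 kcal/mol above the minimum at the reactant end of the path; N7-C4 is 1.42 Å long (bond order 1.09), C4-C5 is 1.69 Å long (0.80).

Where does the transition state lie? The transition state comes at 57% of the stretch of the path in which the bonds change. On the position of the transition state, the blind forecast that the transition state would be late holds: the two breaking bonds have made 73% of their change in bond order at the transition state, on average: by that measure (under 40% early, over 60% late) it is late; where it lies on the way, in per cent of the stretch, is another measure.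

And the sequence of N7-C4 and C4-C5? The blind forecast that C4-C5 would change before N7-C4 along the path stays open: the calculation does not settle it.

How many stages does the path have? The forecast that the path would run in two stages does not hold: the path has a single stage.

I turn back to C4 and its two bonds. 100% into the stretch of the path in which the bonds change, the electronic energy at B3LYP-D3(BJ)/def2-SVP in the gas phase stands at 43.6 kcal/mol above the minimum at the reactant end of the path; N7-C4 is 2.56 Å long (bond order 0.10), C4-C5 is 2.76 Å long (0.04). The point at 100% of that stretch is not the path's end: its energy stands 5.7 kcal/mol above the minimum at the product end of the path. The step has a reaction energy of 37.9 kcal/mol in electronic energy between the minima at the two ends of the path at B3LYP-D3(BJ)/def2-SVP in the gas phase.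

How high is the climb? The calculation gives a barrier in electronic energy above the minimum at the reactant end of the path at ωB97M-V/def2-TZVP//B3LYP-D3(BJ)/def2-SVP in the gas phase that comes to 45.8 kcal/mol. Next to it I set a barrier in electronic energy above the minimum at the reactant end of the path at B3LYP-D3(BJ)/def2-SVP in the gas phase that comes to 47.4 kcal/mol. The blind forecast of 42.0 kcal/mol for the barrier in electronic energy above the minimum at the reactant end of the path at B3LYP-D3(BJ)/def2-SVP in the gas phase was 5.4 kcal/mol too low. With the geometries unchanged, a better level, ωB97M-V/def2-TZVP, gives this step a reaction energy of +29.7 kcal/mol.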